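`c1cc([C@@H:8]([O:7][CH:3]=[CH2:5])[CH:2]=[CH2:6])ccn1>>c1cc(/[CH:8]=[CH:2]\[CH2:6][CH2:5][CH:3]=[O:7])ccn1`

`N#Cc1cccc([C@@H:8]([O:7][CH:3]=[CH2:5])[CH:2]=[CH2:6])c1>>N#Cc1cccc(/[CH:8]=[CH:2]\[CH2:6][CH2:5][CH:3]=[O:7])c1`

The pair shown is made of two reactions of a single class: from left to right as drawn, a Claisen-type [3,3]-sigmatropic rearrangement of an allyl vinyl or allyl aryl ether, sulfide or amine each time.

In both reactions the same six atoms carry the change: O7, C3, C5, C6, C2 and C8. On the left-hand side of each stands an ether in which O7 joins a vinyl group, C3 and C5, to C8; C8 also bears another vinyl group, C2 and C6, one hydrogen and a ring group. On the right-hand side of each stands an aldehyde: C3 is the carbonyl carbon, O7 its oxygen, and an open chain runs from C3 through C5 and C6 to C2 and C8. C5-C6 forms, and O7-C8 breaks. C3-O7 rises to a double bond, and C8-C2 rises to a double bond; C5-C3 drops to a single bond, and C2-C6 drops to a single bond. The one group that is changed is the ring group on C8. The 4-pyridyl member has a pyridine ring with its nitrogen para to the bond to C8; the 3-cyanophenyl member has a benzene ring with its cyano group meta to that bond. On the left-hand side C8 is bonded to O7; on the right-hand side C8 is one end of the double bond to C2. On each side the ring group therefore sits directly on an atom whose bonds change, and the ring nitrogen and the cyano group stand further off.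

Only the kind of energy changes; level and medium stay B3LYP-D3(BJ)/def2-SVP and the gas phase; for both members the reaction energy is taken between the reactant and the product, each at its lowest located minimum, right-hand side less left-hand side; reaction energies are ranked with their signs, the more negative being the lower, and not ranked at 1.0 kcal/mol or less apart; the same structures, optimised at B3LYP-D3(BJ)/def2-SVP, are used for both kinds of energy, and the harmonic frequencies come from that level; the conditions behind a free energy are an ideal gas at 1 atm for each molecule, and 298.15 K. The reaction energies in electronic energy are -18.9 kcal/mol (the 4-pyridyl member) and -20.4 kcal/mol (the 3-cyanophenyl member), so that the 3-cyanophenyl member lies 1.5 kcal/mol lower. In free energy the 4-pyridyl member shows a reaction energy of -19.6 kcal/mol, the 3-cyanophenyl member one of -19.9 kcal/mol; neither is named as the lower, since 0.3 kcal/mol is too close to call. Subtracting the 4-pyridyl member's reaction energy from the 3-cyanophenyl member's gives the energy of a formal exchange: the 3-cyanophenyl member's reaction forwards, the 4-pyridyl member's backwards. Between electronic energy and free energy the shifts in reaction energy are -0.7 kcal/mol for the 4-pyridyl member, +0.5 kcal/mol for the 3-cyanophenyl member; with its sign, the difference is -1.5 kcal/mol before and -0.3 kcal/mol after the change, 1.2 kcal/mol apart. From 1,515 reactions of this class 1,477 pairs were formed and counted: one reaction energy shifts by 0.7 kcal/mol and a pair's difference by 0.6 kcal/mol (median sizes); in eight pairs out of ten the difference changes by 1.2 kcal/mol at most; ranking is possible in electronic energy for 1,083 pairs: in free energy the ranking comes out the same in 939, opposite in none, too close to call in 144; that count includes this pair. On a further pair from this class, estimate the difference in free energy by the one in electronic energy; eight times out of ten the two lie within 1.2 kcal/mol; of the 1,083 ranked pairs the ranking survives in 939; one reaction energy alone shifts by 0.7 kcal/mol in the median, more than the 0.6 kcal/mol of a difference but short of double; agreement between the two settings is counted; the accuracy of the harmonic treatment is a separate matter. Held against that rule, this pair's difference changes by 1.2 kcal/mol, within the rule's 1.2 kcal/mol; the ranking that can be given in electronic energy, with the 3-cyanophenyl member lower, is too close to call in free energy.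

How often such an estimate holds was counted on some computed cases of the class; for further cases it may hold less often.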